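Bonds to make and break, by label, come off this reaction: `C[C:3](C[O:5][C:4](=O)O)=[O:9]>>C[C@@:3]1([O:9][C:4](=O)O)C[O:5]1`. The bonds that change in this step: two carbon-oxygen bonds form, a carbon-oxygen bond breaks and a carbon-oxygen double bond becomes a single bond; the members of its class, steps that start from one molecule, drawn from two public data sets and recomputed here, share this pattern. The class takes in which changing bonds share an atom and leaves out all else in a structure; in size the members go up to 10 non-hydrogen atoms.

The reactant is one open-chain molecule, with a ketone and a carbonate half-ester in the same chain. C3 is the ketone carbon: it carries a methyl group, a methylene group and the double-bonded O9. That methylene group links C3 to O5, and O5 is the ester oxygen on C4. C4 is the carbonate carbon, and beyond O5 it carries a carbonyl oxygen and a hydroxyl group.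

Now the changes, by label. C3-O5 forms, between the ketone carbon and the ester oxygen. C4-O9 forms, between the carbonate carbon and the ketone oxygen. C4-O5 breaks. C3-O9 drops to a single bond. At the saddle point the reacting atoms form a ring of four atoms: C3, O5, C4 and O9.

What is new in the product, `C[C@@:3]1([O:9][C:4](=O)O)C[O:5]1`, is an epoxide, a three-membered ring of C3, O5 and the methylene carbon. C3 now bears the methyl group and O9, and O9 ties it to the carbonate carbon C4. As drawn, C3 is a stereocentre with one configuration.

The geometries come from B3LYP-D3(BJ)/def2-SVP; the barriers, electronic energies in the gas phase, count from the minimum at the reactant end of the path. The barrier of this step: 71.0 kcal/mol at M06-2X/def2-TZVP; 67.6 kcal/mol at ωB97M-V/def2-TZVP; the move, -3.4 kcal/mol. Of its class 72 steps are computed alike: for them that move has a median of -3.0 kcal/mol, and eight of ten lie between -3.9 kcal/mol and -2.4 kcal/mol: this step lies inside that span. An estimate for a next step of the class computed alike: its barrier at M06-2X/def2-TZVP and the class's median on top, 0.9 kcal/mol either way, for the barrier at ωB97M-V/def2-TZVP; eight of ten or more of the counted steps bear that out. With nothing added this step's barriers at M06-2X/def2-TZVP and at ωB97M-V/def2-TZVP lie 3.4 kcal/mol apart; with the median added the sum reads 68.0 kcal/mol and misses by 0.4 kcal/mol: within the allowance. This step belongs to the 72 steps counted.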